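`[CH:2]#[N+:4][S-:9].C[C:7](C)=[CH:3]C1CC1`

Both reactions start from the same small reagent, `[CH:2]#[N+:4][S-:9]`, whose carbon end is C2 and whose sulfur end is S9. Its partner is a trisubstituted alkene: C7 bears two methyl groups, and C3 bears one hydrogen and the group that varies. In the cyclopropyl member, `C[C:7](C)=[CH:3]C1CC1`, a three-membered ring stands directly on C3. In the cyanomethyl member, `C[C:7](C)=[CH:3]CC#N`, a methylene on C3 carries the cyano group. The two reactions as drawn are `[CH:2]#[N+:4][S-:9].C[C:7](C)=[CH:3]C1CC1>>C[C:7]1(C)[CH:2]=[N:4][S:9][C@H:3]1C1CC1` and `[CH:2]#[N+:4][S-:9].C[C:7](C)=[CH:3]CC#N>>C[C:7]1(C)[CH:2]=[N:4][S:9][C@@H:3]1CC#N`.

What must change? Two bonds form, C2-C7 and S9-C3, the C7-C3 double bond drops to a single bond, and the C2-N4 triple bond drops to a double bond. The varied group sits on C3, an atom that forms a new bond.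

What should that group do to the barrier? The forecaster reasoned that the reagent and the alkene would both be electron-rich, a mismatch that a pull on the double bond should ease. It expected the cyano group to draw density out of the double bond from one carbon away. It expected the cyclopropyl ring to push density toward the double bond. The forecaster reasoned that the slender cyanomethyl arm could swing away from the incoming sulfur, while the compact cyclopropyl ring would stand where the sulfur must approach. The forecaster concluded that the cyanomethyl member would have the lower barrier, and it guessed a size for the gap.

What follows is electronic energy at ωB97M-V/def2-TZVP on geometries from B3LYP-D3(BJ)/def2-SVP in the gas phase wherever nothing else is named, with each barrier counted from the separated molecules. On the order of the two members, the blind forecast that the cyanomethyl member would have the lower barrier holds: the barrier in electronic energy above the separated molecules at ωB97M-V/def2-TZVP//B3LYP-D3(BJ)/def2-SVP in the gas phase for the cyclopropyl member, 11.9 kcal/mol, is higher than that for the cyanomethyl member, 10.6 kcal/mol. In the calculation, the barrier in electronic energy above the separated molecules at ωB97M-V/def2-TZVP//B3LYP-D3(BJ)/def2-SVP in the gas phase of the cyclopropyl member lies 1.3 kcal/mol above that of the cyanomethyl member. For the size of that gap, the blind forecast of 1.5 kcal/mol for the gap by which the cyanomethyl member would lie below the other, both barriers taken in electronic energy above the separated molecules at ωB97M-V/def2-TZVP//B3LYP-D3(BJ)/def2-SVP in the gas phase, came out 0.2 kcal/mol too large, which counts as a hit.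

How do the two transition states compare? Charges are IAO charges and bond orders are Wiberg bond orders in the IAO basis, at B3LYP-D3(BJ)/def2-SVP. The transition state is early in both members. The varied group stands on C3, and S9-C3 is the bond to ask about. S9-C3 at the transition state of the cyclopropyl member, 2.99 Å, is longer than that bond at the transition state of the cyanomethyl member, 2.83 Å. At the new bond on C7, C2-C7 at the transition state of the cyanomethyl member, 2.21 Å, is longer than that bond at the transition state of the cyclopropyl member, 2.16 Å.

What charge do the reacting atoms carry there? The charge on S9 at the transition state of the cyclopropyl member, -0.04 e, is more negative than that at the transition state of the cyanomethyl member, 0.01 e. The calculation shows C3 with a charge of -0.13 e at the transition state of the cyanomethyl member and C3 with a charge of -0.11 e at the transition state of the cyclopropyl member. The two members are about the same in the charge on C2 and the charge on C7, all at the transition state.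

Where does the step end, and how do the barriers stand on the geometries' own functional? The reaction energy in electronic energy between the separate, relaxed molecules of the two sides at ωB97M-V/def2-TZVP//B3LYP-D3(BJ)/def2-SVP in the gas phase for the cyanomethyl member, -52.1 kcal/mol, and that for the cyclopropyl member, -52.1 kcal/mol, are about the same. The barrier in electronic energy above the separated molecules at B3LYP-D3(BJ)/def2-SVP in the gas phase for the cyanomethyl member, 5.8 kcal/mol, and that for the cyclopropyl member, 6.5 kcal/mol, are about the same.

Does the S9-C3 distance at the transition state go along with the barrier here?

In this pair the lower barrier in electronic energy above the separated molecules at ωB97M-V/def2-TZVP//B3LYP-D3(BJ)/def2-SVP in the gas phase goes with the shorter S9-C3 distance at the transition state.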